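`[CH:4]#[N+:2][CH2-:9].CNC(=O)[CH:8]=[CH2:3]`

Both reactions start from `C#[N+][CH2-]`. Its partner in each case is an alkene with a terminal methylene carbon, C3, and a substituted carbon, C8. The methylcarbamoyl member runs as `[CH:4]#[N+:2][CH2-:9].CNC(=O)[CH:8]=[CH2:3]>>CNC(=O)[C@H:8]1[CH:4]=[N:2][CH2:9][CH2:3]1`, and the cyanomethyl member runs as `[CH:4]#[N+:2][CH2-:9].N#CC[CH:8]=[CH2:3]>>N#CC[C@H:8]1[CH:4]=[N:2][CH2:9][CH2:3]1`. In each, C4-C8 and C9-C3 form, C4-N2 drops to a double bond and C8-C3 drops to a single bond. The ring that closes holds C8, C4, N2, C9 and C3, and the group on C8 stays outside it as a substituent.

That group is the one change. In the methylcarbamoyl member, a carbonyl carbon stands directly on C8, and it carries the oxygen and the methylamino nitrogen. In the cyanomethyl member, a methylene carbon stands on C8, and the cyano group hangs from that carbon. Either way, the varied group sits on an atom that gains a bond, and next to C3, which gains the other one. What does this exchange do to the barrier? What does each transition state look like, how evenly do the new bonds grow in each member, and how is charge shared over the two alkene carbons?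

Unless the sentence names something else, read every energy as electronic energy at ωB97M-V/def2-TZVP on geometries from B3LYP-D3(BJ)/def2-SVP in the gas phase and every barrier as measured from the separated molecules. In the calculation, from the cyanomethyl member to the methylcarbamoyl member the barrier in electronic energy above the separated molecules at ωB97M-V/def2-TZVP//B3LYP-D3(BJ)/def2-SVP in the gas phase goes down by 2.4 kcal/mol, from 5.0 kcal/mol to 2.6 kcal/mol.

The transition states come next, and the transition state is early in both members. For the bonds and atoms there, by bond order is meant the Wiberg bond order in the IAO basis, by charge the IAO charge, at B3LYP-D3(BJ)/def2-SVP. The group stands on C8. The bond to ask about next is C4-C8, and then its partner C9-C3. At the transition state of the cyanomethyl member, C9-C3 and C4-C8 are about equally far along. How evenly do the two bonds change across the pair? Computed for both members, the synchronicity at the transition state of the methylcarbamoyl member, 0.85, is smaller than that at the transition state of the cyanomethyl member, 0.96. Beyond that, the two members are about the same in the mean share of their change in bond order that the two forming bonds have made, the charge on C4 and the charge on C9, all at the transition state.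

The two alkene carbons remain. At the substituted carbon, the charge on C8 at the transition state of the methylcarbamoyl member, -0.20 e, is more negative than that at the transition state of the cyanomethyl member, -0.14 e. At the methylene carbon, the charge on C3 at the transition state of the cyanomethyl member, -0.32 e, is more negative than that at the transition state of the methylcarbamoyl member, -0.28 e.

Where does the step end? For the two products, the reaction energy in electronic energy between the separate, relaxed molecules of the two sides at ωB97M-V/def2-TZVP//B3LYP-D3(BJ)/def2-SVP in the gas phase for the cyanomethyl member, -76.2 kcal/mol, and that for the methylcarbamoyl member, -75.5 kcal/mol, are about the same. A second pair of barriers comes from the calculation as well: the barrier in electronic energy above the separated molecules at B3LYP-D3(BJ)/def2-SVP in the gas phase for the methylcarbamoyl member, 0.1 kcal/mol, is lower than that for the cyanomethyl member, 2.4 kcal/mol.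

Does the charge on C3 go along with the barrier here?

In this pair the lower barrier in electronic energy above the separated molecules at ωB97M-V/def2-TZVP//B3LYP-D3(BJ)/def2-SVP in the gas phase goes with the less negative charge on C3 at the transition state.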